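I start with what is drawn. The reactant is `CO/[CH:9]=[CH:8]/[CH2:3][O:4][C:7](C)=[CH2:6]`. O4 is the ether oxygen in the middle. On one side it holds C7, which carries a methyl group and the terminal methylene C6. On the other side it holds the methylene C3, then C8, then C9. C9 carries a methoxy group.

Now the product, `CO[C@@H:9]([CH2:6][C:7](C)=[O:4])[CH:8]=[CH2:3]`. I go through the bonds one at a time. C6-C9 forms. O4-C3 breaks. C7-O4 rises to a double bond, and that gives the ketone. C3-C8 rises to a double bond, and that gives the vinyl group. C6-C7 drops to a single bond. C8-C9 drops to a single bond. C9 ends as a stereocentre with the methoxy group still on it.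

I count the reacting atoms: C3, O4, C7, C6, C9, C8. At the saddle point they form a ring of six atoms, and its shape is a boat. The saddle point and the minima on both sides were optimised at B3LYP-D3(BJ)/def2-SVP. All other levels are single points on those geometries.

Two things are open. How high is the barrier at each level? How far does each level stand from the geometry's own?

I need a convention for the energies: what follows is electronic energy at B3LYP-D3(BJ)/def2-SVP in the gas phase wherever nothing else is named, with each barrier counted from the reactant at its lowest located minimum. At the geometry's own level the step has a barrier in electronic energy above the reactant at its lowest located minimum at B3LYP-D3(BJ)/def2-SVP in the gas phase that comes to 28.6 kcal/mol.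

Next I take the levels by name. On the same geometries, the step has a barrier in electronic energy above the reactant at its lowest located minimum at B3LYP/6-31G(d)//B3LYP-D3(BJ)/def2-SVP in the gas phase that comes to 32.0 kcal/mol. After it I get a barrier in electronic energy above the reactant at its lowest located minimum at B3LYP-D3(BJ)/6-31G(d)//B3LYP-D3(BJ)/def2-SVP in the gas phase that comes to 27.6 kcal/mol. The next level brings a barrier in electronic energy above the reactant at its lowest located minimum at M06-2X/6-31G(d)//B3LYP-D3(BJ)/def2-SVP in the gas phase that comes to 36.6 kcal/mol. Then comes a barrier in electronic energy above the reactant at its lowest located minimum at ωB97X-D/def2-SVP//B3LYP-D3(BJ)/def2-SVP in the gas phase that comes to 35.9 kcal/mol. The row of barriers ends with a barrier in electronic energy above the reactant at its lowest located minimum at ωB97X-D/def2-TZVP//B3LYP-D3(BJ)/def2-SVP in the gas phase that comes to 34.8 kcal/mol.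

Now the reaction energies, same order. The geometry's own level has a reaction energy in electronic energy between the separate, relaxed molecules of the two sides at B3LYP-D3(BJ)/def2-SVP in the gas phase that comes to -15.1 kcal/mol. Then I find a reaction energy in electronic energy between the separate, relaxed molecules of the two sides at B3LYP/6-31G(d)//B3LYP-D3(BJ)/def2-SVP in the gas phase that comes to -13.8 kcal/mol. Next is a reaction energy in electronic energy between the separate, relaxed molecules of the two sides at B3LYP-D3(BJ)/6-31G(d)//B3LYP-D3(BJ)/def2-SVP in the gas phase that comes to -15.8 kcal/mol. After that stands a reaction energy in electronic energy between the separate, relaxed molecules of the two sides at M06-2X/6-31G(d)//B3LYP-D3(BJ)/def2-SVP in the gas phase that comes to -14.9 kcal/mol. There follows a reaction energy in electronic energy between the separate, relaxed molecules of the two sides at ωB97X-D/def2-SVP//B3LYP-D3(BJ)/def2-SVP in the gas phase that comes to -16.6 kcal/mol. The list closes with a reaction energy in electronic energy between the separate, relaxed molecules of the two sides at ωB97X-D/def2-TZVP//B3LYP-D3(BJ)/def2-SVP in the gas phase that comes to -15.7 kcal/mol.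

Now the shifts of the barrier, same order again. Set against B3LYP-D3(BJ)/def2-SVP, B3LYP/6-31G(d)//B3LYP-D3(BJ)/def2-SVP raises the barrier, counted from the reactant at its lowest located minimum, by 3.4 kcal/mol, both in electronic energy in the gas phase. Set against B3LYP-D3(BJ)/def2-SVP, B3LYP-D3(BJ)/6-31G(d)//B3LYP-D3(BJ)/def2-SVP lowers the barrier, counted from the reactant at its lowest located minimum, by 1.1 kcal/mol, both in electronic energy in the gas phase. Set against B3LYP-D3(BJ)/def2-SVP, M06-2X/6-31G(d)//B3LYP-D3(BJ)/def2-SVP raises the barrier, counted from the reactant at its lowest located minimum, by 8.0 kcal/mol, both in electronic energy in the gas phase. Set against B3LYP-D3(BJ)/def2-SVP, ωB97X-D/def2-SVP//B3LYP-D3(BJ)/def2-SVP raises the barrier, counted from the reactant at its lowest located minimum, by 7.2 kcal/mol, both in electronic energy in the gas phase. Set against B3LYP-D3(BJ)/def2-SVP, ωB97X-D/def2-TZVP//B3LYP-D3(BJ)/def2-SVP raises the barrier, counted from the reactant at its lowest located minimum, by 6.1 kcal/mol, both in electronic energy in the gas phase.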